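The reactant `CC(C)(C)[C:1]1=[CH:2][CH2:3][C:4](=O)[O:5][CH2:8]1` is a six-membered ring with one ring oxygen and one tert-butyl group. That group stands on C1, one end of the ring double bond C2-C1. C1 is also joined to the methylene carbon C8, which carries the ring oxygen O5. O5 is bonded to the carbonyl carbon C4, C4 to the second methylene carbon C3, and C3 to C2. As drawn, from left to right, this step is a retro-hetero-Diels-Alder loss of carbon dioxide from a 3,6-dihydro-2-pyranone to a diene. Reaching the diene `[CH2:3]=[CH:2][C:1](=[CH2:8])C(C)(C)C` and `O=[C:4]=[O:5]` requires two bonds to break, C3-C4 and C8-O5. C3-C2 rises to a double bond, C1-C8 rises to a double bond, and O5-C4 rises to a double bond, while C2-C1 drops to a single bond.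

How high does the saddle point between these structures lie? From which point is that height counted, and how does the number depend on the level of theory? Barriers are counted from the reactant at its lowest located minimum; unless something else is named they are given in electronic energy, in the gas phase, at ωB97M-V/def2-TZVP//B3LYP-D3(BJ)/def2-SVP. For the loss of carbon dioxide from this ring, the calculation arrives at a barrier in electronic energy above the reactant at its lowest located minimum at ωB97M-V/def2-TZVP//B3LYP-D3(BJ)/def2-SVP in the gas phase that comes to 46.9 kcal/mol.

Only one molecule enters the step, so the count starts from that molecule. The path also has a starting point of its own. Here the step shows a barrier in electronic energy above the minimum at the reactant end of the path at ωB97M-V/def2-TZVP//B3LYP-D3(BJ)/def2-SVP in the gas phase that comes to 46.9 kcal/mol.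

What of the level of theory? The structures can stay fixed while their energies are evaluated anew. Keeping the structures of the saddle point and of the minima on both sides as B3LYP-D3(BJ)/def2-SVP gave them, the barrier in electronic energy above the reactant at its lowest located minimum in the gas phase is 41.2 kcal/mol at B3LYP-D3(BJ)/def2-SVP, 38.2 kcal/mol at B3LYP-D3(BJ)/def2-TZVP, 50.1 kcal/mol at M06-2X/6-31G(d) and 46.9 kcal/mol at ωB97M-V/def2-TZVP. Set against the level that supplied the geometries, going from B3LYP-D3(BJ)/def2-SVP to B3LYP-D3(BJ)/def2-TZVP//B3LYP-D3(BJ)/def2-SVP, in electronic energy in the gas phase, lowers the barrier, counted from the reactant at its lowest located minimum, by 3.0 kcal/mol. On the same footing, going from B3LYP-D3(BJ)/def2-SVP to M06-2X/6-31G(d)//B3LYP-D3(BJ)/def2-SVP, in electronic energy in the gas phase, raises the barrier, counted from the reactant at its lowest located minimum, by 8.9 kcal/mol.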